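A: On seeing the structures, the forecaster thought of a loss of dihydrogen joined to a ring closure. Here is the step: `N[CH:9](O)C/[CH:4]=[N:6]/[CH3:8]>>N[C:9]1(O)C[CH:4]1[N:6]=[CH2:8].[H][H]`.

B: Let me read it off the drawing. In the reactant `[CH3:8]/[N:6]=[CH:4]/C[CH:9](N)O`, H8 sits on the methyl carbon C8 and H9 on C9, the carbon that carries the amino and hydroxyl groups. C8-H8 breaks and C9-H9 breaks. H9-H8 forms, and that is the second product. C9-C4 forms, so a three-membered ring closes in `C=NC1CC1(N)O`.

A: And the double bond to nitrogen is drawn on C4-N6 in the reactant and on C8-N6 in the product. The reacting atoms at the saddle point make a ring of six.

B: What did the forecaster make of the height?

A: The forecaster reasoned that the groups on C9 and the lone pair on N6 would give only slight help to the two departing hydrogens. It reasoned that two carbon-hydrogen bonds would be traded for one bond between hydrogens and one weak ring bond, so that the product should lie high above the reactant. The forecaster held that such extrusions of dihydrogen carry very large barriers, and that closing the small ring in the same step should add to the cost.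

B: And the look of the saddle point?

A: The forecaster argued that a product so high in energy should make the transition state late. It expected C8-H8 to be stretched well past a normal length. It expected H9-H8 to be already close to the bond of dihydrogen itself.

B: Geometry next, then. What does the calculation give for the four distances?

A: The saddle point shows 0.95 Å for H9-H8 and 2.17 Å for C9-C4 and 1.77 Å for C9-H9 and 1.56 Å for C8-H8 at the transition state.

B: Distances alone do not say how far each bond has changed. What is the measure?

A: A word on terms: by bond order is meant the Wiberg bond order in the IAO basis, by charge the IAO charge, at B3LYP-D3(BJ)/def2-SVP on the data set's geometries. On the two bonds that form: H9-H8 has made 53% of its change in bond order at the transition state, and C9-C4 has made 23% of its change in bond order.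

B: And the two bonds to hydrogen that break?

A: The calculation gives this for them: C9-H9 has made 67% of its change in bond order, and C8-H8 has made 58% of its change in bond order. Over the set, on average the four forming and breaking bonds stand at 50% of their change in bond order.

B: How is the ring bond placed against the hydrogen pair?

A: At the transition state, C9-C4 is less advanced than H9-H8. The calculation also gives a synchronicity of 0.82 at the transition state.

B: Now the energies. What is the convention?

A: For what comes next, the level is B3LYP-D3/TZVP in the gas phase and the energies are given in electronic energy, unless something else is named; a barrier is counted from the reactant as the data set optimised it on its own. The energies are the RGD1 data set's own, at B3LYP-D3/TZVP; the set assigned the saddle point to this reaction with a trained classifier and reports no path followed from it at a DFT level; bond orders and charges are ours, at B3LYP-D3(BJ)/def2-SVP on the data set's geometries.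

B: How high is the climb?

A: The calculation gives an 89.8 kcal/mol barrier in electronic energy at B3LYP-D3/TZVP in the gas phase (above the reactant as the data set optimised it on its own).

B: And the two sides against each other?

A: The calculation gives a reaction energy of 46.7 kcal/mol in electronic energy at B3LYP-D3/TZVP in the gas phase (between the molecules of the two sides, each as the data set optimised it on its own). For the way back it gives a 43.0 kcal/mol reverse barrier in electronic energy at B3LYP-D3/TZVP in the gas phase (above the separate products, each as the data set optimised it on its own).

B: Then the verdicts, one at a time. The barrier?

A: On the height, the blind forecast of 98.0 kcal/mol for the barrier in electronic energy at B3LYP-D3/TZVP in the gas phase (above the reactant as the data set optimised it on its own) came out 8.2 kcal/mol too high.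

B: The position of the saddle point?

A: On that, the blind forecast that the transition state would be late does not hold: this is a central transition state.

B: The new bond between the hydrogens?

A: On its length, the blind forecast of 0.95 Å for H9-H8 at the transition state came out exactly right, which counts as a hit.

B: And the methyl carbon-hydrogen bond?

A: On that length, the forecast of 1.50 Å for C8-H8 came out 0.06 Å too short, which counts as a hit.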